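How high is the barrier in this step, and what does its transition state look like?

Let us begin with what the forecaster could see, and what not. It saw the structures, the bonds that change, the level, the medium and what was asked, and it saw no number of the calculation. So we start where it started, with the step as drawn: `CC(C)[C:1](=[O:5])[CH2:7][B:4]1OCCCO1>>CC(C)[C:1]([O:5][B:4]1OCCCO1)=[CH2:7]`. The step drawn here, read from left to right, is a 1,3-shift of boron from carbon to oxygen in an alpha-boryl ketone.

Read the left side slowly. C1 is the carbonyl carbon and bears the isopropyl group. O5 is the carbonyl oxygen. C7 is the methylene carbon joined to C1, and it also carries B4, the boron atom with its two ring oxygens. On the right, B4 sits on O5 and C7 has become the end of a carbon-carbon double bond. So B4-O5 forms and B4-C7 breaks, while C7-C1 rises to a double bond and C1-O5 drops to a single bond.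

Now follow the forecaster's thinking. The forecaster reasoned that O5 could reach the empty orbital on B4 through a cyclic arrangement of B4, C7, C1 and O5. It thought the electrons of B4-C7 would flow into the carbon-carbon pi system. The forecaster argued that the two ring oxygens would donate into the empty orbital on boron. That donation should dampen the Lewis acidity of boron and raise the barrier. The isopropyl group was expected to help the shift a little. The forecaster reasoned that the cyclic geometry would add to the barrier as well, and it concluded on a single figure for the height.

For the saddle point, the forecaster pictured boron bridging C7 and O5 fairly symmetrically. The boron-carbon bond should be stretched but unbroken, and the boron-oxygen bond should be well formed but still long. The forecaster concluded that the two partial bonds would have comparable extension and that the transition state would be central.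

Now to the height of the step, with one convention in place: unless the sentence names something else, read every energy as electronic energy with zero-point energy at ωB97M-V/def2-TZVP on geometries from B3LYP-D3(BJ)/def2-SVP in the gas phase and every barrier as measured from the reactant at its lowest located minimum. The climb from the reactant comes out as a 25.3 kcal/mol barrier above the reactant at its lowest located minimum, in electronic energy with zero-point energy at ωB97M-V/def2-TZVP//B3LYP-D3(BJ)/def2-SVP in the gas phase. The blind forecast of 19.0 kcal/mol for the barrier in electronic energy with zero-point energy above the reactant at its lowest located minimum at ωB97M-V/def2-TZVP//B3LYP-D3(BJ)/def2-SVP in the gas phase came out 6.3 kcal/mol too low.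

The whole step carries a -9.1 kcal/mol reaction energy between the reactant and the product, each at its lowest located minimum, in electronic energy with zero-point energy at ωB97M-V/def2-TZVP//B3LYP-D3(BJ)/def2-SVP in the gas phase. The path has a single stage.

Let us look at the bond that boron leaves. The path opens with a B4-C7 distance of 1.58 Å at the reactant end of the path, and the saddle point has a B4-C7 distance of 1.87 Å at the transition state. The forecast of 1.96 Å for B4-C7 came out 0.09 Å too long, which counts as a hit.

On the oxygen side, take the far end of the path as the reference. The product has a B4-O5 distance of 1.37 Å at the product end of the path, and the optimised saddle point has a B4-O5 distance of 1.57 Å at the transition state. The forecast of 1.86 Å for B4-O5 came out 0.29 Å too long.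

Now to the bonding itself, where bond orders are Wiberg bond orders in the IAO basis and charges are IAO charges, at B3LYP-D3(BJ)/def2-SVP. Around boron the calculation has B4-O5 with a bond order of 0.65 at the transition state and B4-C7 with a bond order of 0.51. The carbon and oxygen frame carries C7-C1 with a bond order of 1.33 and C1-O5 with a bond order of 1.32.

Next, the charges, each pair read along the path. Boron has B4 with a charge of 0.50 e at the reactant end of the path and B4 with a charge of 0.55 e at the transition state. The oxygen has O5 with a charge of -0.42 e at the reactant end of the path and O5 with a charge of -0.39 e at the transition state. The carbon has C7 with a charge of -0.46 e at the reactant end of the path and C7 with a charge of -0.46 e at the transition state.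

That leaves the look of the transition state. B4-O5 stands at 60% of its change in bond order, and B4-C7 stands at 45% of its change in bond order. On average the two forming and breaking bonds stand at 53% of their change in bond order. The blind forecast that the transition state would be central holds: this is a central transition state.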